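Picture yourself with nothing but the drawing in front of you. The forecaster thought at once of a four-centre loss of molecular hydrogen from a primary alcohol, with nothing there to help it along. Here is the drawing itself: `N#C[C@@H](N)[CH2:8][OH:5]>>[H][H].N#C[C@@H](N)[CH:8]=[O:5]`.

Read the labels with me. C8 carries the hydrogen H8 and the oxygen O5, and O5 carries the hydrogen H5. The neighbouring carbon bears an amino group and a cyano group. What has to happen? C8-H8 breaks, O5-H5 breaks, and H8-H5 forms. The carbon-oxygen bond C8-O5 rises to a double bond, and an aldehyde stands beside the hydrogen molecule. The reacting atoms close a ring of four atoms at the saddle point.

How did the reasoning go from there? The forecaster reasoned that the two hydrogens would have to meet across that small ring while all three bonds were partly made or partly broken. It reasoned that a hydride-like hydrogen on carbon and a proton-like hydrogen on oxygen would overlap poorly in such an arrangement, so the climb should be very costly. What of the two groups next door? The forecaster argued that the amino group might steady some positive character on the reacting carbon, while the cyano group would pull the other way, but it was probably mistaken about the amino group, which across a saturated carbon acts mainly as a weak inductive acceptor. It expected the two to cancel, since neither was thought to touch the reacting atoms directly, and it guessed a barrier close to that of a plain alcohol. On the look of the saddle point, the forecaster reasoned that two strong bonds would be traded for one new bond and a carbonyl pi bond, so the saddle point should look like the products. It therefore expected the two hydrogens to be already close to each other, and it expected the hydroxyl bond to be stretched past its usual length.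

Now to the optimised structures, geometry first. Where do the two hydrogens start and end? The alcohol has C8-H8 at 1.11 Å at the reactant end of the path and O5-H5 at 0.97 Å. The finished hydrogen molecule has H8-H5 at 0.76 Å at the product end of the path. At the top of the path you find H8-H5 at 1.02 Å at the transition state. The forecast of 1.00 Å for H8-H5 came out 0.02 Å too short, which counts as a hit. Turn to the hydroxyl hydrogen, where the saddle point shows O5-H5 at 1.38 Å. For this second distance, the forecast of 1.32 Å for O5-H5 came out 0.06 Å too short, which counts as a hit. The remaining bond of the ring stands as C8-H8 at 1.49 Å.

Which atoms move when the molecule crosses the top? The saddle point has a single imaginary frequency of 2204i cm-1. In that motion, of the stretching of the three forming and breaking bonds in the imaginary mode, H8-H5 makes up 44%, and of the stretching of the three forming and breaking bonds in the imaginary mode, O5-H5 makes up 44%. The carbon end has its own part: of the stretching of the three forming and breaking bonds in the imaginary mode, C8-H8 makes up 12%.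

How high is the climb? A word on the convention: what follows is electronic energy at M06-2X/def2-TZVP on geometries from B3LYP-D3(BJ)/def2-SVP in the gas phase wherever nothing else is named, with each barrier counted from the minimum at the reactant end of the path. For this elimination the calculation gives a 99.5 kcal/mol barrier in electronic energy above the minimum at the reactant end of the path at M06-2X/def2-TZVP//B3LYP-D3(BJ)/def2-SVP in the gas phase. The blind forecast of 82.0 kcal/mol for the barrier in electronic energy above the minimum at the reactant end of the path at M06-2X/def2-TZVP//B3LYP-D3(BJ)/def2-SVP in the gas phase came out 17.5 kcal/mol too low. The two ends of the path are separated by a reaction energy of 30.3 kcal/mol in electronic energy between the minima at the two ends of the path at M06-2X/def2-TZVP//B3LYP-D3(BJ)/def2-SVP in the gas phase.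

One question is left for you: how far has each bond come at the top? You need to know what is being counted: bond orders are Wiberg bond orders in the IAO basis and charges are IAO charges, at B3LYP-D3(BJ)/def2-SVP. For the bond between the two hydrogens, H8-H5 has covered 26% of the way to its product bond order at the transition state. On the carbon side, C8-H8 has covered 60% of the way to its product bond order, and on the oxygen side, O5-H5 has covered 79% of the way to its product bond order. The carbon-oxygen bond shows a bond order of 1.20 for C8-O5. Over the ring, the three forming and breaking bonds have made 55% of their change in bond order on average. As to where that puts the top of the path, the blind forecast that the transition state would be late does not hold: the saddle point is central.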